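`COC(=O)[C:3]1=[CH:4][CH:9]=[CH:1]C1.C=C[CH:6]=[O:7]>>C=C[C@@H:6]1[C@:3]2(C(=O)OC)C[C@@H:1]([CH:9]=[CH:4]2)[O:7]1` Of the carbon and the oxygen of the aldehyde group, does either show the largest change of charge toward the negative on the way to the transition state? As drawn, a cyclopentadiene ring with a methyl ester group on one end of its diene meets an aldehyde that bears a vinyl group. Two bonds form, C3-C6 and C1-O7, and a bridged ring with an oxygen atom in it results. In the labelled structures, partner A is `COC(=O)[C:3]1=[CH:4][CH:9]=[CH:1]C1`, which bears C1, C3, C4 and C9, and partner B is `C=C[CH:6]=[O:7]`, which bears C6 and O7. In the calculation, where the path begins, the two partners lie side by side in one complex.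

In e, and in the order reactant end of the path, transition state, product end, the labelled atoms bear these IAO charges, at B3LYP-D3(BJ)/def2-SVP: C3 -0.07, -0.07, -0.03; C4 -0.11, -0.09, -0.13; C9 -0.16, -0.18, -0.17; C1 -0.10, 0.05, 0.08; C6 0.25, 0.14, 0.10; O7 -0.39, -0.42, -0.41. C6 is the carbonyl carbon of the aldehyde group, with the vinyl group beside it, and on the way to the transition state C6 has become more negative by 0.11 e: the largest such shift among the labelled atoms. C1 is the diene end next to the ring's methylene group, the carbon that meets the carbonyl oxygen, and the largest shift toward positive charge among the labelled atoms on the way to the transition state is C1's: 0.15 e. For the ring with its ester group as one molecule, partner A as a whole bears a net charge of +0.17 e at the transition state: it has given up that much negative charge to the other partner.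

The Wiberg bond orders (IAO basis, at B3LYP-D3(BJ)/def2-SVP) of the bonds that change, again at the reactant end of the path, the transition state and the product end: C3-C6 0.01, 0.40, 0.89; C1-O7 0.00, 0.50, 0.91; C4-C9 1.17, 1.55, 1.89; C3-C4 1.66, 1.27, 1.00; C9-C1 1.77, 1.27, 1.00; C6-O7 1.85, 1.33, 0.96. The transition state has a single imaginary frequency of 528i cm-1; of the stretching of the two forming bonds in that mode C1-O7 makes up the largest share, 63%. Reactant end of the path, transition state, product end: in that order, the sum of the Wiberg orders of the changing bonds that end at one atom: C6 (C3-C6 and C6-O7): 1.86, 1.73, 1.85, the transition state's the lowest of the three; C1 (C1-O7 and C9-C1): 1.77, 1.77, 1.91, the transition state's neither the lowest nor the highest of the three by as much as 0.10. The exo transition state, in which the ester carbonyl group is s-cis to C3-C4 and the reacting atoms form a ring of six atoms around C3-C6 and C1-O7, is computed to lie behind a 21.8 kcal/mol barrier in electronic energy above the separated molecules at ωB97M-V/def2-TZVP//B3LYP-D3(BJ)/def2-SVP in the gas phase.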